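First reaction: `C/C=[C:2](/N)[C:5]1=[N:6][CH2:13]1>>C/C=[C:2](/N)[CH2:13][N+:6]#[C-:5]`. Second reaction: `C[CH:3]1[NH:12][NH:4][CH2:1][CH2:11]1>>[H]/[N:4]=[NH+:12]\[CH-:3]C.[CH2:1]=[CH2:11]`. Do these two barriers keep their order and their distance from each other on the way from electronic energy to free energy?

The reactant of the first reaction, `C/C=[C:2](/N)[C:5]1=[N:6][CH2:13]1`, has a three-membered ring made of C5, N6 and C13. C5 and N6 share the double bond of the ring, and C13 is a methylene group singly bonded to both. Outside the ring, C5 carries C2. C2 is an alkene carbon: it bears an amino group and is doubly bonded to a carbon that holds one hydrogen and a methyl group. What has to happen to reach `C/C=[C:2](/N)[CH2:13][N+:6]#[C-:5]`? C13-C2 forms, and that is the one new bond. C13-C5 breaks, which opens the ring. C5-C2 breaks, which takes C5 off the alkene carbon. C5-N6 rises from the drawn double bond to the drawn triple bond. At the end C5 has a single neighbour, N6, and carries a formal negative charge. N6 carries the formal positive charge and sits between C5 and C13. Read another way, the methylene C13 has taken the place of C5 on C2, and the chain now runs C2, C13, N6, C5. What is new at the end is an isocyano group on a methylene carbon. The amino group, the alkene and the methyl group are drawn the same on both sides. Nothing leaves: every atom of the reactant is in the one product.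

The reactant of the second reaction, `C[CH:3]1[NH:12][NH:4][CH2:1][CH2:11]1`, is a saturated five-membered ring. Going round it: C3, N12, N4, C1, C11, and back to C3. C3 bears a methyl group and one hydrogen, N12 and N4 are neighbouring nitrogens with one hydrogen each, and C1 and C11 are methylene groups. Every bond is drawn single. C3-C11 breaks and C1-N4 breaks, and there is no new bond anywhere. These two cuts split the ring into a two-carbon part and a three-atom part. C1-C11 rises to a double bond, which gives ethene, `[CH2:1]=[CH2:11]`. N12-N4 rises to a double bond in the other fragment, `[H]/[N:4]=[NH+:12]\[CH-:3]C`. There N12 is in the middle with a formal positive charge and its hydrogen, C3 at one end has a formal negative charge and still holds the methyl group, and N4 at the other end keeps its hydrogen. C3 and N12 are drawn singly bonded on both sides. At the transition state the reacting atoms form a ring of five atoms.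

Side by side, from the drawings. Alike: each reaction starts from one neutral molecule with a nitrogen-containing ring, each opens that ring, each breaks two bonds, and each ends with a formal positive charge on a nitrogen next to a formal negative charge on a carbon. Each has a methyl group that takes no part, and every hydrogen stays on the atom that held it. Not alike: a ring of three atoms against a ring of five; one ring nitrogen against two; two double bonds at the start against none; one new carbon-carbon bond against no new bond; an amino group in one reactant alone.

Sorted by molecule count and by the role of hydrogen, the second reaction turns one molecule into two, the first reaction one into one; in neither is a hydrogen among the atoms whose bonds form or break. That is one line of comparison among the several noted above.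

All barriers here stand at ωB97M-V/def2-TZVP on geometries from B3LYP-D3(BJ)/def2-SVP in the gas phase; each barrier is counted from the minimum at the reactant end of the path. The frequencies at B3LYP-D3(BJ)/def2-SVP give the zero-point and thermal terms; the temperature is 298.15 K. The first reaction's barrier in kcal/mol: electronic energy 61.0; with zero-point energy 59.1; enthalpy 58.7; free energy (harmonic, 1 atm) 59.7; free energy (low modes after Grimme, 1 M) 59.6. The second reaction's barrier in kcal/mol: electronic energy 61.6; with zero-point energy 58.1; enthalpy 58.5; free energy (harmonic, 1 atm) 58.8; free energy (low modes after Grimme, 1 M) 58.1.

What does the zero-point term do to each barrier? In the calculation zero-point energy shifts the second reaction's barrier by -3.5 kcal/mol and the first reaction's by -1.9 kcal/mol; 1.6 kcal/mol lies between the two steps, and the lower one is the second reaction's. And the step from enthalpy onward? Here going from enthalpy to free energy (harmonic, 1 atm) moves the first reaction's barrier by +1.0 kcal/mol and the second's by +0.3 kcal/mol: about the same step in both. Where do these zero-point steps sit among other computed reactions of the same kind? For the ring-to-chain case, among the 5,363 computed reactions in which one molecule stays one the zero-point step has a median of -2.2 kcal/mol and its first and last tenth at -3.9 kcal/mol and -0.9 kcal/mol: the first reaction's, -1.9 kcal/mol, lies between these two tenths. For the fragmentation, among the 1,588 computed reactions in which one molecule ends as more the zero-point step has a median of -4.2 kcal/mol and its first and last tenth at -6.1 kcal/mol and -2.3 kcal/mol: the second reaction's, -3.5 kcal/mol, lies between these two tenths. The final entry of each series also comes with another standard state. Moving the standard state from 1 atm to 1 M leaves both free-energy barriers as they are: in each reaction one species goes in and one saddle point comes out. Back to the opening question: in electronic energy the two barriers lie within 1.0 kcal/mol of each other; in free energy (low modes after Grimme, 1 M) the first reaction's is the higher by 1.5 kcal/mol. How common is this among such pairs? As in 66 of 100 pairs of this kind, the reaction whose molecule ends as more has the lower zero-point step.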